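Reacting atoms first, straight off the drawing, `O=Cc1cccc([C:4]#[N+:2][S-:6])c1.Br[C:3]#[CH:9]>>O=Cc1cccc(-[c:4]2[n:2][s:6][c:3](Br)[cH:9]2)c1`: C4 carries a benzene ring with an aldehyde group meta to C4; C3 carries bromine; C9 carries one hydrogen. As drawn, from left to right, this step is a 1,3-dipolar cycloaddition of a nitrile sulfide to an alkyne.

Left side, first molecule: the aryl nitrile sulfide, an open chain of three atoms in which C4 is triply bonded to N2 and N2 is bonded to S6. N2 has the formal plus charge, S6 the formal minus charge. Left side, second molecule: bromoacetylene, a two-carbon alkyne with C3 triply bonded to C9. Right side, one molecule: a neutral five-membered ring, drawn aromatic, with its atoms in the order C4, N2, S6, C3, C9. The ring closes through two new bonds: C4-C9 forms, joining the nitrile carbon to the hydrogen-bearing alkyne carbon, and S6-C3 forms, joining sulfur to the bromine-bearing carbon. The right side has no triple bond: the two atom pairs that carried one stay bonded, as ring bonds. Nothing leaves: the product holds every atom of both reactants.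

Only the level of the energy changes: the geometries are those of B3LYP-D3(BJ)/def2-SVP; a reaction energy is the difference between the separate, relaxed molecules of the two sides; electronic energies in the gas phase are used throughout. The reaction energy of this step is -85.8 kcal/mol at B3LYP-D3(BJ)/def2-SVP, -83.6 kcal/mol at B3LYP-D3(BJ)/def2-TZVP, a shift of +2.2 kcal/mol. For this class (396 counted steps), the same change of level shifts the reaction energy by +3.0 kcal/mol in the median, by +1.8 kcal/mol to +4.3 kcal/mol in eight of ten; this step is among those counted and lies inside that span. On a further step of the class, the reaction energy at B3LYP-D3(BJ)/def2-TZVP is estimated as the one at B3LYP-D3(BJ)/def2-SVP plus 3.0 kcal/mol, usually to within 1.3 kcal/mol, as far as that span reaches from the median; such a margin covers the move from one level to the other and says nothing of the error left at the second. Worked on this step, -85.8 kcal/mol plus 3.0 kcal/mol makes -82.8 kcal/mol, against -83.6 kcal/mol at B3LYP-D3(BJ)/def2-TZVP; 0.8 kcal/mol apart, inside the margin.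

How often such an estimate holds was counted on some computed cases of the class; for further cases it may hold less often.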